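Take the ring at the reactant end of the path, with every bond in place. The reaction as drawn is `O=[S:3]1(=O)[CH2:6][CH:4]=[CH:2][C:7](C2CC2)=[CH:1][CH2:10]1>>O=[S:3]=O.C1CC1/[C:7](=[CH:2]/[CH:4]=[CH2:6])[CH:1]=[CH2:10]`. As drawn, from left to right, this step is a cheletropic loss of sulfur dioxide from a 2,7-dihydrothiepine 1,1-dioxide to a hexa-1,3,5-triene whose middle double bond is cis along the chain.

Read the left side atom by atom. S3 carries two oxygen atoms, each drawn with a double bond to sulfur on both sides of the arrow, and S3 is part of a seven-membered ring. Going round from sulfur, the ring runs through C6, C4, C2, C7, C1 and C10 and back to S3. C6 and C10 are methylene carbons, and each is bonded to S3. C4, C2 and C1 each carry one hydrogen, and C7 carries none. Two double bonds stand in the ring, one between C4 and C2 and one between C7 and C1. C7 also bears the cyclopropyl group, a three-membered ring drawn unchanged on both sides. On the right side, sulfur stands apart as a free molecule with its two oxygens, and the six carbons form an open chain with C6 and C10 as its two ends.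

Now the bookkeeping from the drawing. Two bonds break, C6-S3 and C10-S3. C4-C2 and C7-C1 each drop to a single bond. C6-C4, C2-C7 and C1-C10 each rise to a double bond. The six carbons stay bonded to one another in the same sequence from C6 to C10.

Two conventions apply to the numbers that come now. For the energies, unless something else is named, an energy here is an electronic energy at B3LYP-D3(BJ)/def2-SVP in the gas phase, and a barrier is counted from the minimum at the reactant end of the path. For the bonds, the charges are IAO charges and the bond orders are of Wiberg's kind, in the IAO basis.

The bonds to watch are the two that tie sulfur into the ring, C6-S3 and C10-S3: at 25% of the stretch of the path in which the bonds change the electronic energy at B3LYP-D3(BJ)/def2-SVP in the gas phase is 14.6 kcal/mol above the minimum at the reactant end of the path, with C6-S3 at 1.95 Å (bond order 0.63), C10-S3 at 2.23 Å (0.46).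

Where on the path does the transition state lie? The transition state lies at 50% of the stretch of the path in which the bonds change.

How high does it stand? The climb comes out as a barrier of 20.3 kcal/mol in electronic energy above the minimum at the reactant end of the path at B3LYP-D3(BJ)/def2-SVP in the gas phase. Beside it stands a barrier of 37.7 kcal/mol in electronic energy above the minimum at the reactant end of the path at ωB97M-V/def2-TZVP//B3LYP-D3(BJ)/def2-SVP in the gas phase.

How far have the bond changes come there? Judged by how far the bond changes have come at the transition state, 63% on average (under 40% early, over 60% late), the transition state is late; the per cent of the stretch says where it lies on the way, which is another measure. The path runs in two stages through a single transition state, with no minimum between them.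

C6 and C10 are the atoms to look at again, each with S3 as its partner: at 98% of the stretch of the path in which the bonds change the electronic energy at B3LYP-D3(BJ)/def2-SVP in the gas phase is 15.4 kcal/mol above the minimum at the reactant end of the path, with C6-S3 at 2.71 Å (bond order 0.09), C10-S3 at 2.97 Å (0.03).

The point at 98% of that stretch is not the path's end: its energy stands 5.4 kcal/mol above the minimum at the product end of the path. The calculation puts the step at a 10.0 kcal/mol reaction energy in electronic energy between the minima at the two ends of the path at B3LYP-D3(BJ)/def2-SVP in the gas phase. With the geometries unchanged, a better level, ωB97M-V/def2-TZVP, gives this step a reaction energy of +21.1 kcal/mol.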